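`C[C:2]#[N+:6][O-:5].C[C@@H](Br)[CH:3]=[O:4]`

Two bonds have to be made, C2-O4 and O5-C3, and no bond has to be broken outright: `C[C:2]#[N+:6][O-:5].C[C@@H](Br)[CH:3]=[O:4]>>C[C@@H](Br)[C@@H:3]1[O:5][N:6]=[C:2](C)[O:4]1`. As drawn, from left to right, this step is a 1,3-dipolar cycloaddition of a nitrile oxide to a carbonyl group. On the left stands the nitrile oxide, in which C2 carries a methyl group and is triply bonded to N6, with a positive formal charge on N6 and a negative one on O5. Its partner is an aldehyde: C3 carries one hydrogen, is doubly bonded to O4 and is joined to a stereogenic carbon that bears bromine, a methyl group and a hydrogen. The product is a neutral five-membered ring of C3, O5, N6, C2 and O4. In this ring O4-C3 drops to a single bond, and C2-N6, triple on the left, is a double bond. C3 now carries two oxygens, O4 and O5, and is a stereocentre as drawn. By reaction energy is meant the difference between the separate, relaxed molecules of the two sides; all energies are electronic energies in the gas phase; both levels are run on one set of geometries, from B3LYP-D3(BJ)/def2-SVP. For this step the calculation gives a reaction energy of -29.8 kcal/mol at B3LYP/def2-SVP and of -35.0 kcal/mol at B3LYP-D3(BJ)/def2-SVP: a shift of -5.2 kcal/mol. Among the 73 steps counted for this class, shifts run from -5.7 kcal/mol to -4.2 kcal/mol in eight cases of ten, with a median of -5.1 kcal/mol; this step is among those counted and lies inside that span. For a further step of this class, its reaction energy at B3LYP/def2-SVP less 5.1 kcal/mol stands for the one at B3LYP-D3(BJ)/def2-SVP, allowing 0.9 kcal/mol (how far the span above reaches from its median); that margin is on the change of level alone. For this step the rule yields -29.8 kcal/mol less 5.1 kcal/mol, that is -34.9 kcal/mol, where B3LYP-D3(BJ)/def2-SVP gives -35.0 kcal/mol; 0.1 kcal/mol apart, inside the margin. With the geometries unchanged, a better level, ωB97M-V/def2-TZVP, gives this step a reaction energy of -42.8 kcal/mol.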